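Groups first, in `CCC[S:7][O:6][CH2:8][C:5]#[C:3]C(F)(F)F>>CCC[S@@:7](=[O:6])[C:3](C(F)(F)F)=[C:5]=[CH2:8]`: a propyl group sits on S7, the trifluoromethyl group sits on C3, and O6 bridges S7 and the methylene carbon C8. C8 is bonded to C5, and C5 is triple-bonded to C3.

The step drawn here, read from left to right, is a [2,3]-sigmatropic rearrangement of a propargylic sulfenate to an allenyl sulfoxide.

C3-S7 forms and C8-O6 breaks. As drawn, C5-C8 rises to a double bond, O6-S7 rises to a double bond, and C3-C5 goes from triple to double. The reacting atoms S7, O6, C8, C5 and C3 form a ring of five atoms at the transition state.

The forecaster reasoned that the trifluoromethyl group would make C3 a better acceptor for the sulfur lone pair. The forecaster thought that bending the alkyne in the cyclic array would cost some energy, but it reasoned that an array of this kind should be well accommodated. The forecaster judged that a weak sulfur-oxygen single bond would give way to a strong sulfoxide bond. It reasoned that this gain would outweigh the pi bonding that it mistakenly took to be lost in the carbon skeleton, where the allene in fact has as many pi bonds as the alkyne. From that balance it inferred an exothermic step.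

How high is the climb? What follows is electronic energy at ωB97M-V/def2-TZVP on geometries from B3LYP-D3(BJ)/def2-SVP in the gas phase wherever nothing else is named, with each barrier counted from the reactant at its lowest located minimum. For the climb itself, the calculation finds a barrier of 15.5 kcal/mol in electronic energy above the reactant at its lowest located minimum at ωB97M-V/def2-TZVP//B3LYP-D3(BJ)/def2-SVP in the gas phase. The blind forecast of 18.0 kcal/mol for the barrier in electronic energy above the reactant at its lowest located minimum at ωB97M-V/def2-TZVP//B3LYP-D3(BJ)/def2-SVP in the gas phase lies 2.5 kcal/mol over the calculated value.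

Now the kinds of energy, one at a time. Zero-point energy comes in with a barrier of 14.1 kcal/mol in electronic energy with zero-point energy above the reactant at its lowest located minimum at ωB97M-V/def2-TZVP//B3LYP-D3(BJ)/def2-SVP in the gas phase. Enthalpy brings a barrier of 13.7 kcal/mol in enthalpy above the reactant at its lowest located minimum at ωB97M-V/def2-TZVP//B3LYP-D3(BJ)/def2-SVP in the gas phase.

The free energy of activation is the difference in Gibbs free energy between the saddle point and the reactant, the quantity that enters the rate of the step.

The harmonic treatment gives a barrier of 16.1 kcal/mol in free energy (harmonic, 1 atm) above the reactant at its lowest located minimum at ωB97M-V/def2-TZVP//B3LYP-D3(BJ)/def2-SVP in the gas phase. Switching the standard state leaves a barrier of 16.1 kcal/mol in free energy (harmonic, 1 M) above the reactant at its lowest located minimum at ωB97M-V/def2-TZVP//B3LYP-D3(BJ)/def2-SVP in the gas phase. Treating the low modes after Grimme brings a barrier of 15.1 kcal/mol in free energy (low modes after Grimme, 1 atm) above the reactant at its lowest located minimum at ωB97M-V/def2-TZVP//B3LYP-D3(BJ)/def2-SVP in the gas phase. The other standard state then shows a barrier of 15.1 kcal/mol in free energy (low modes after Grimme, 1 M) above the reactant at its lowest located minimum at ωB97M-V/def2-TZVP//B3LYP-D3(BJ)/def2-SVP in the gas phase.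

Next, the same geometries across methods. The barrier in electronic energy above the reactant at its lowest located minimum in the gas phase, always with the saddle point and the minima on both sides as optimised at B3LYP-D3(BJ)/def2-SVP, comes to 18.2 kcal/mol at B3LYP-D3(BJ)/def2-SVP, 16.1 kcal/mol at B3LYP-D3(BJ)/6-31G(d), 16.6 kcal/mol at PBE0-D3(BJ)/def2-SVP, 22.1 kcal/mol at ωB97X-D/def2-SVP and 15.5 kcal/mol at ωB97M-V/def2-TZVP. With a change of basis set alone, set against B3LYP-D3(BJ)/def2-SVP, B3LYP-D3(BJ)/6-31G(d)//B3LYP-D3(BJ)/def2-SVP lowers the barrier, counted from the reactant at its lowest located minimum, by 2.1 kcal/mol, both in electronic energy in the gas phase. With a change of functional, set against B3LYP-D3(BJ)/def2-SVP, PBE0-D3(BJ)/def2-SVP//B3LYP-D3(BJ)/def2-SVP lowers the barrier, counted from the reactant at its lowest located minimum, by 1.6 kcal/mol, both in electronic energy in the gas phase. A second change of functional brings another shift: set against B3LYP-D3(BJ)/def2-SVP, ωB97X-D/def2-SVP//B3LYP-D3(BJ)/def2-SVP raises the barrier, counted from the reactant at its lowest located minimum, by 3.9 kcal/mol, both in electronic energy in the gas phase.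

Solvent comes last, two media with two models each. For one medium, going from the gas phase to a conductor-like polarizable continuum model of toluene at B3LYP-D3(BJ)/def2-SVP, in electronic energy, moves the barrier, counted from the reactant at its lowest located minimum, by 0.9 kcal/mol, which counts as about the same, and going from the gas phase to the SMD (solvation model based on density) continuum model of toluene at B3LYP-D3(BJ)/def2-SVP, in electronic energy, moves the barrier, counted from the reactant at its lowest located minimum, by 0.5 kcal/mol, which counts as about the same. For the other, going from the gas phase to a conductor-like polarizable continuum model of acetonitrile at B3LYP-D3(BJ)/def2-SVP, in electronic energy, lowers the barrier, counted from the reactant at its lowest located minimum, by 1.6 kcal/mol, and going from the gas phase to the SMD (solvation model based on density) continuum model of acetonitrile at B3LYP-D3(BJ)/def2-SVP, in electronic energy, lowers the barrier, counted from the reactant at its lowest located minimum, by 1.5 kcal/mol.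

Where does the step lead? The path closes with a reaction energy in electronic energy between the minima at the two ends of the path at B3LYP-D3(BJ)/def2-SVP in the gas phase that comes to 3.5 kcal/mol. Next stands a reaction energy in electronic energy between the minima at the two ends of the path at ωB97M-V/def2-TZVP//B3LYP-D3(BJ)/def2-SVP in the gas phase that comes to -5.9 kcal/mol. Then comes a reaction energy in electronic energy between the separate, relaxed molecules of the two sides at ωB97M-V/def2-TZVP//B3LYP-D3(BJ)/def2-SVP in the gas phase that comes to -6.6 kcal/mol. The blind forecast of -24.0 kcal/mol for the reaction energy in electronic energy between the separate, relaxed molecules of the two sides at ωB97M-V/def2-TZVP//B3LYP-D3(BJ)/def2-SVP in the gas phase lies 17.4 kcal/mol under the calculated value.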